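Question: for the ring closure `CC(=O)[C:4]#[N+:2][O-:8].CN(C)C(=O)[C:5]#[CH:1]>>CC(=O)[c:4]1[n:2][o:8][cH:1][c:5]1C(=O)N(C)C`, follow the changing bonds along the reaction path and say where the transition state lies and what its barrier is.

Two bonds have to be made. C4-C5 forms between the carbon of the nitrile oxide and the inner carbon of the alkyne. O8-C1 forms between the terminal oxygen and the alkyne carbon that bears the hydrogen. No bond of either partner is lost outright. In the drawn structures, the triple bond C4-N2 drops to a double bond, and so does the triple bond C5-C1.

The partners are `CC(=O)[C:4]#[N+:2][O-:8]` and `CN(C)C(=O)[C:5]#[CH:1]`. In the nitrile oxide, C4 carries an acetyl group, N2 has the formal positive charge and O8 the formal negative charge. In the alkyne, C5 carries the dimethylamide group and C1 is the unsubstituted end. The product `CC(=O)[c:4]1[n:2][o:8][cH:1][c:5]1C(=O)N(C)C` holds a ring of five atoms in which the acetyl group on C4 and the dimethylamide group on C5 sit on neighbouring carbons. The reacting atoms O8, N2, C4, C5 and C1 form a ring of five atoms at the transition state as well.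

Three things are open. Does the path pass through any stop on its way? Where on the path does the top of the energy profile lie? What do the two new bonds look like there and at the product end?

Two conventions come ahead of the numbers. For the energies, the level is B3LYP-D3(BJ)/def2-SVP in the gas phase and the energies are given in electronic energy, unless something else is named; a barrier is counted from the complex of the two partners. For the bonds, the bond orders are of Wiberg's kind, in the IAO basis.

On the matter of a stop, the path runs in one stage.

Now walk from the reactant end. The place to look at is the top of the profile, and the things to read there are the two gaps that must close, each with its bond order. In the calculation, at 23% of the stretch of the path in which the bonds change the electronic energy at B3LYP-D3(BJ)/def2-SVP in the gas phase is 17.6 kcal/mol above the complex of the two partners, with C4-C5 at 2.24 Å (bond order 0.25), O8-C1 at 2.36 Å (0.19). This point is the saddle point itself: the transition state comes at 23% of the stretch of the path in which the bonds change. As for its character, judged by how far the bond changes have come, the transition state is early.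

The height of the climb is then a barrier in electronic energy above the complex of the two partners at B3LYP-D3(BJ)/def2-SVP in the gas phase that comes to 17.6 kcal/mol. A single-point energy on the same geometries yields a barrier in electronic energy above the complex of the two partners at ωB97M-V/def2-TZVP//B3LYP-D3(BJ)/def2-SVP in the gas phase that comes to 18.5 kcal/mol.

How do the two new bonds progress beyond the top? The computed bond orders locate the midpoint of each change: C4-C5 reaches half of its change at 45% of the stretch of the path in which the bonds change, and O8-C1 reaches half of its change at 57% of that stretch.

What remains is the product end of the stretch. There the ring atoms are to be checked once again, with the same two distances and bond orders and the energy that goes with them. Close to the finished ring, at 97% of the stretch of the path in which the bonds change the electronic energy at B3LYP-D3(BJ)/def2-SVP in the gas phase is 61.1 kcal/mol below the complex of the two partners, with C4-C5 at 1.48 Å (bond order 1.15), O8-C1 at 1.47 Å (1.05).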